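The bonds to be made in `C[N:3]=[N+:4]=[N-:2].COB(OC)[C:8]#[CH:1]>>COB(OC)[c:8]1[n:3](C)[n:4][n:2][cH:1]1` are N3-C8 and N2-C1, and no bond is drawn as broken. As drawn, from left to right, this step is a 1,3-dipolar cycloaddition of an azide to an alkyne. The azide `C[N:3]=[N+:4]=[N-:2]` is a chain of three nitrogen atoms: N3 carries the methyl group and a double bond to N4, N4 carries the formal positive charge and a double bond to N2, and N2 at the end of the chain carries the formal negative charge. The alkyne `[CH:1]#[C:8]B(OC)OC` has a triple bond between C8 and C1. C8 carries a boron atom with two methoxy groups on it, and C1 carries a hydrogen atom. The new bond N3-C8 joins the methyl-bearing nitrogen to the boron-bearing carbon, and the new bond N2-C1 joins the other end of the azide to the hydrogen-bearing carbon. The product `COB(OC)[c:8]1[cH:1][n:2][n:4][n:3]1C` has a new five-membered ring of the three nitrogen atoms and the two alkyne carbons, with the boron group on C8 next to the methyl group on N3. The geometries come from B3LYP-D3(BJ)/def2-SVP; the barriers, electronic energies in the gas phase, count from the complex of the two partners. At B3LYP-D3(BJ)/def2-SVP this step's barrier is 18.3 kcal/mol, at B3LYP-D3(BJ)/def2-TZVP 20.4 kcal/mol: a move by +2.1 kcal/mol. In its class 93 steps are computed alike, median move +1.9 kcal/mol; eight of ten of those steps lie between +1.3 kcal/mol and +2.4 kcal/mol: this step lies inside that span. What carries over to a next step computed alike is the barrier at B3LYP-D3(BJ)/def2-SVP plus the class's median, with an allowance of 0.6 kcal/mol, as an estimate of the barrier at B3LYP-D3(BJ)/def2-TZVP: eight of ten or more of the steps counted came within the allowance. This step's own two misses: 2.1 kcal/mol with nothing added, 0.2 kcal/mol with the median added (20.2 kcal/mol against 20.4 kcal/mol); the second is within the allowance. This step belongs to the 93 steps counted.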